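Look at the two partners on the board, and start with what sits on the reacting atoms. In `Cl[C:9]#[N+:3][N-:4]c1ccccc1`, C9 carries a chlorine and is joined to N3, which bears a formal positive charge. N4 bears a formal negative charge and carries the phenyl ring. In `COC(=O)[CH:2]=[CH2:5]`, C2 and C5 share the double bond. C2 carries the ester group, and C5 is a bare methylene end.

What can these two do? Two new bonds must form, and each product holds a five-membered ring, but you can pair the ends in two ways. On the substituted carbon at carbon path, C9-C2 forms and N4-C5 forms: `Cl[C:9]#[N+:3][N-:4]c1ccccc1.COC(=O)[CH:2]=[CH2:5]>>COC(=O)[C@@H:2]1[C:9](Cl)=[N:3][N:4](c2ccccc2)[CH2:5]1`. On the substituted carbon at nitrogen path, C9-C5 forms and N4-C2 forms: `Cl[C:9]#[N+:3][N-:4]c1ccccc1.COC(=O)[CH:2]=[CH2:5]>>COC(=O)[C@H:2]1[N:4](c2ccccc2)[N:3]=[C:9](Cl)[CH2:5]1`.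

Which pairing would you pick from the structures alone? Here is what a forecaster reasoned. The forecaster reasoned that the filled orbital of the dipole would meet the empty orbital of the acrylate. It reasoned that the filled orbital would be concentrated on C9. The empty orbital was thought to be largest on C5. The best match should therefore join C9 to C5 and leave N4 to close onto C2. The forecaster thought that the chlorine on C9 and the ester on C2 would stand in each other's way on the substituted carbon at carbon path. The forecaster expected that the substituted carbon at nitrogen path would have the lower barrier, and that the gap could be given as a definite figure.

Here the level is ωB97M-V/def2-TZVP//B3LYP-D3(BJ)/def2-SVP in the gas phase, energies are told in electronic energy and a barrier is measured from the separated molecules, save where something else is named. The blind forecast that the substituted carbon at nitrogen path would have the lower barrier holds: the barrier in electronic energy above the separated molecules at ωB97M-V/def2-TZVP//B3LYP-D3(BJ)/def2-SVP in the gas phase on the substituted carbon at nitrogen path, -3.2 kcal/mol, is lower than that on the substituted carbon at carbon path, 0.3 kcal/mol. On the size of the gap, the blind forecast of 3.0 kcal/mol for the gap by which the substituted carbon at nitrogen path would lie below the other, both barriers taken in electronic energy above the separated molecules at ωB97M-V/def2-TZVP//B3LYP-D3(BJ)/def2-SVP in the gas phase, came out 0.5 kcal/mol too small, which counts as a hit.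

So where does that leave the fork? The substituted carbon at nitrogen path is favoured over the substituted carbon at carbon path, of the paths computed. In the calculation, the barrier in electronic energy above the separated molecules at ωB97M-V/def2-TZVP//B3LYP-D3(BJ)/def2-SVP in the gas phase of the substituted carbon at nitrogen path lies 3.5 kcal/mol below that of the substituted carbon at carbon path.

Now you should look inside the two transition states. In each of them the reacting atoms form a ring of five atoms. The transition state is early in both paths. You need a yardstick for the forming bonds, and here it is: by bond order is meant the Wiberg bond order in the IAO basis, at B3LYP-D3(BJ)/def2-SVP.

Take the substituted carbon at carbon path. C9-C2 has made 19% of its change in bond order at the transition state of the substituted carbon at carbon path, and N4-C5 has made 21% of its change in bond order. At the transition state of the substituted carbon at carbon path, N4-C5 and C9-C2 are about equally far along.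

Now turn to the substituted carbon at nitrogen path. C9-C5 has made 16% of its change in bond order at the transition state of the substituted carbon at nitrogen path, and N4-C2 has made 8% of its change in bond order.

What do you see when you set the two side by side? The mean share of their change in bond order that the two forming bonds have made at the transition state of the substituted carbon at carbon path, 20%, is larger than that at the transition state of the substituted carbon at nitrogen path, 12%. And how evenly do the two bonds of each path move? The synchronicity at the transition state of the substituted carbon at nitrogen path, 0.67, is smaller than that at the transition state of the substituted carbon at carbon path, 0.96.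

What about the products at the far end of each path? The reaction energy in electronic energy between the separate, relaxed molecules of the two sides at ωB97M-V/def2-TZVP//B3LYP-D3(BJ)/def2-SVP in the gas phase on the substituted carbon at carbon path, -73.6 kcal/mol, and that on the substituted carbon at nitrogen path, -74.6 kcal/mol, are about the same.

You can also read the same two transition states with the method that gave their geometries: the barrier in electronic energy above the separated molecules at B3LYP-D3(BJ)/def2-SVP in the gas phase on the substituted carbon at carbon path, -3.7 kcal/mol, is higher than that on the substituted carbon at nitrogen path, -7.8 kcal/mol.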